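A forecaster who sees only `COC(=O)[c:8]1[cH:1][cH:9]oc(=O)[cH:6]1.OC[C:7]#[CH:5]>>COC(=O)[C:8]1=[CH:1][C@H:9]2OC(=O)[C@@H:6]1[C:7](CO)=[CH:5]2` would think of the pyrone ring as a four-carbon diene and of the alkyne as its two-carbon component.

As drawn, from left to right, this step is a Diels-Alder reaction of a 2-pyrone with an alkyne.

Partner A is `COC(=O)[c:8]1[cH:1][cH:9]oc(=O)[cH:6]1`, which bears C1, C6, C8 and C9, and partner B is `[CH:5]#[C:7]CO`, which bears C5 and C7.

Let us read the drawing with care before going on. Partner A is a six-membered ring that holds one oxygen, and a carbonyl carbon sits next to that oxygen. C6 stands between that carbonyl carbon and C8, C8 bears the ester group, C1 links C8 to C9, and C9 is bonded to the ring oxygen. Partner B has a triple bond between C5 and C7; C7 bears the hydroxymethyl group and C5 bears a hydrogen. The two bonds that form are C6-C7 and C9-C5. In the drawn product a new six-membered carbon ring stands, spanned by the lactone bridge, and both C8-C1 and C7-C5 are drawn as double bonds.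

Now let us follow the forecaster from these structures toward a barrier. The forecaster reasoned that the lactone carbonyl and the ester group on C8 drain the diene. It reasoned that the hydroxymethyl group on C7 donates only weakly, so the pairing of orbitals should be mediocre. The forecaster expected a cost from the lost delocalization of the pyrone ring, and it expected a further cost from bending the linear alkyne. The forecaster concluded with a definite figure for the climb above the encounter complex.

The geometry comes next on the board. The forecaster pictured C5 as the open terminal carbon of the alkyne. C9-C5 should then be the shorter new bond at the saddle point, and C6-C7 at the substituted carbon should be a little longer. The gap between them should stay small because neither partner should be strongly polarized. The forecaster judged that the transition state would be central.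

With that written down, we turn to the calculation and take one item at a time. The path runs in one stage, and the saddle point on it has a single imaginary frequency of 479i cm-1.

We take the bond at C6 and ask for its distance at this saddle point: the optimised structure has a C6-C7 distance of 2.27 Å at the transition state.

The forecast of 2.36 Å for C6-C7 was 0.09 Å too long, which counts as a hit.

The other new bond is the next thing to ask about, and the calculation places a C9-C5 distance of 2.19 Å.

The forecast of 2.22 Å for C9-C5 was 0.03 Å too long, which counts as a hit.

C6-C7 at the transition state, 2.27 Å, is longer than C9-C5, 2.19 Å. For a yardstick we write beside these the distances where the path closes, a C6-C7 distance of 1.53 Å at the product end of the path and a C9-C5 distance of 1.52 Å.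

We can also watch the motion across the saddle point. C6-C7 makes up 43% of the stretching of the two forming bonds in the imaginary mode, and C9-C5 makes up 57% of the stretching of the two forming bonds in the imaginary mode.

Distances alone give us no scale for the bonds that are changing, so we bring in a second measure. The charges are IAO charges and the bond orders are of Wiberg's kind, in the IAO basis, at B3LYP-D3(BJ)/def2-SVP. At the saddle point the ring bonds of partner A carry a bond order of 1.39 for C8-C1 at the transition state, a bond order of 1.37 for C6-C8 and a bond order of 1.38 for C1-C9. The triple bond of partner B carries a bond order of 2.45 for C7-C5.

What of the two new bonds themselves? The bond order of C6-C7 at the transition state, 0.30, and that of C9-C5, 0.35, are about the same. C6-C7 stands at 31% of its change in bond order at the transition state, and C9-C5 stands at 35% of its change in bond order. On average the two forming bonds stand at 33% of their change in bond order. As for the look of the saddle point as a whole, the blind forecast that the transition state would be central does not hold: the transition state is early.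

That leaves the energy, and we need to fix our terms before writing any of it down. Unless something else is named, an energy here is an enthalpy at M06-2X/def2-TZVP on geometries from B3LYP-D3(BJ)/def2-SVP in the gas phase, and a barrier is counted from the complex of the two partners.

Bending each partner into its saddle-point shape is the natural place to start the accounting. The electronic distortion energy of partner A at B3LYP-D3(BJ)/def2-SVP in the gas phase, 18.4 kcal/mol, is larger than that of partner B, 12.2 kcal/mol. Against these two costs the calculation sets an electronic interaction energy of -15.4 kcal/mol between the two distorted partners at the transition state at B3LYP-D3(BJ)/def2-SVP in the gas phase. The 18.4 kcal/mol of electronic energy to distort partner A, the 12.2 kcal/mol of electronic energy to distort partner B and the electronic interaction energy of -15.4 kcal/mol between them add up to the barrier of 15.2 kcal/mol in electronic energy above the separated molecules at B3LYP-D3(BJ)/def2-SVP in the gas phase.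

The step as a whole comes with a reaction energy of -31.8 kcal/mol in enthalpy between the minima at the two ends of the path at M06-2X/def2-TZVP//B3LYP-D3(BJ)/def2-SVP in the gas phase.

The number we set out for stands at the end of the board, where the calculation arrives at a barrier of 23.2 kcal/mol in enthalpy above the complex of the two partners at M06-2X/def2-TZVP//B3LYP-D3(BJ)/def2-SVP in the gas phase.

The blind forecast of 27.0 kcal/mol for the barrier in enthalpy above the complex of the two partners at M06-2X/def2-TZVP//B3LYP-D3(BJ)/def2-SVP in the gas phase was 3.8 kcal/mol too high.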